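The reactant `ClC(Cl)(Cl)[C:2](=[NH:7])[O:9][CH2:8]/[CH:1]=[CH:4]/C1OCCO1` carries a trichloromethyl group on C2. The same carbon holds N7, an imine nitrogen with one hydrogen, and O9. O9 links C2 to the methylene carbon C8. C8 stands on C1, and C1 is double-bonded to C4, with the double bond drawn trans. C4 bears one hydrogen and a dioxolane ring, a ring of five atoms with two oxygens, joined through the carbon between those oxygens. The product is `ClC(Cl)(Cl)[C:2]([NH:7][C@@H:4](C1OCCO1)[CH:1]=[CH2:8])=[O:9]`.

The step drawn here, read from left to right, is a [3,3]-sigmatropic rearrangement of an allylic imidate to an amide (the Overman type).

Which bonds change at the nitrogen and oxygen ends? N7-C4 forms, and this new bond joins the nitrogen to the carbon that holds the dioxolane ring. O9-C8 breaks, and the methylene carbon is parted from oxygen.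

What becomes of the bonds at C2? C2-O9 rises to a double bond, and N7-C2 drops to a single bond. C2 is now the carbonyl carbon of an amide, and N7 is its nitrogen, standing between C2 and C4.

What becomes of the carbon chain? C8-C1 rises to a double bond, and C1-C4 drops to a single bond. C8 is now a methylene end of a terminal alkene.

What does the product hold at C4? Four different partners stand there: N7, C1, the dioxolane ring and one hydrogen. C4 is a stereocentre, drawn with one configuration, and the reactant as drawn has no stereocentre.

Barriers are told in electronic energy, at B3LYP-D3(BJ)/def2-SVP; each barrier stands above the reactant at its lowest located minimum; the structures are the gas-phase ones throughout, and a solvent model is laid on them in single-point calculations. In the gas phase this step's barrier is 29.0 kcal/mol; in a conductor-like polarizable continuum model of toluene it is 28.4 kcal/mol, and the shift is -0.6 kcal/mol. Taking the 395 counted steps of the class together, a median shift of -1.0 kcal/mol is found, and a span of -1.7 kcal/mol to -0.2 kcal/mol for eight of ten; this step is one of the counted; it lies within that span. Turning to a further step of this class, take 1.0 kcal/mol off the value in the gas phase, and the result estimates that step's barrier in the conductor-like model of toluene, the margin being 0.8 kcal/mol, the farthest that the span runs from its median; the margin speaks of the shift alone and leaves open whether the continuum model is right; the margin of this class is larger than half of its median shift (0.8 kcal/mol against 1.0 kcal/mol): in eight of ten counted steps the barrier shifts the same way, by -1.7 kcal/mol at one end and -0.2 kcal/mol at the other. For the step at hand, 29.0 kcal/mol less 1.0 kcal/mol gives 28.0 kcal/mol, and the calculation in the conductor-like model of toluene has 28.4 kcal/mol, and that leaves 0.4 kcal/mol, inside the margin; with nothing taken off the gap would be 0.6 kcal/mol.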